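To the forecaster, the open chain `C[C:4](C)=[N:1]/[C:5](C)=[CH:3]/O` should close as a four-electron electrocyclic ring closure. The chain can be read straight off the drawing. C4 carries two methyl groups and is doubly bonded to N1. N1 is singly bonded to C5, which carries one methyl group. C5 is doubly bonded to C3, and C3 bears the hydroxyl group. In the product `C[C:4]1(C)[N:1]=[C:5](C)[CH:3]1O` the two ends of this chain are joined, so a ring of four atoms results: C4-C3 forms, C4-N1 drops to a single bond, C5-N1 rises to a double bond, and C5-C3 drops to a single bond.

The forecaster reasoned that two pi bonds would be traded for one pi bond and one sigma bond within a small ring, and that the cost of the small ring would be paid already at the transition state. It reasoned that the methyl groups would change this cost only slightly. The forecaster thought that the hydroxyl group would make C3 somewhat nucleophilic (a mistake, since this pi donor pushes electron density to the far alkene carbon, C5) and that the imine carbon C4 would be somewhat electrophilic. This supposed polar match of the termini was expected to take something off a purely pericyclic barrier. The forecaster judged the enol conjugated with the imine nitrogen to be a stabilized starting point, so the closure was expected to cost energy overall. From that cost the forecaster inferred that the transition state should look like the ring, with the termini strongly rotated and the new bond already advanced. The guessed length for the new bond and the guessed barrier were reasoned from this picture.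

Now the calculation. The reacting atoms form a ring of four atoms at the saddle point, the calculation finds a single imaginary frequency of 440i cm-1 there, and the path has a single stage. For the geometry of the closing ends, the calculation gives C4-C3 at 2.15 Å at the transition state, against C4-C3 at 1.58 Å at the product end of the path. A word on the electronic measures: the bond orders are of Wiberg's kind, in the IAO basis and the charges are IAO charges, at B3LYP-D3(BJ)/def2-SVP. Around the ring the calculation gives C4-C3 with a bond order of 0.46 at the transition state, C5-C3 with a bond order of 1.27 and C5-N1 with a bond order of 1.53. The remaining ring bond appears as C4-N1 with a bond order of 1.30. As a measure of progress, C4-C3 has made 47% of its change in bond order. The polarity of the termini can be asked of the charges: the calculation gives 0.02 e on C3 at the reactant end of the path and 0.18 e on C4. At the saddle point it gives -0.01 e on C3 at the transition state and 0.15 e on C4.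

The question of height comes next, and for it a convention is needed: energies are given in electronic energy at ωB97M-V/def2-TZVP//B3LYP-D3(BJ)/def2-SVP in the gas phase, unless something else is named, and a barrier is counted from the minimum at the reactant end of the path. The calculation gives a 34.1 kcal/mol barrier in electronic energy above the minimum at the reactant end of the path at ωB97M-V/def2-TZVP//B3LYP-D3(BJ)/def2-SVP in the gas phase. For the balance between open chain and ring it gives a reaction energy of 0.6 kcal/mol in electronic energy between the minima at the two ends of the path at ωB97M-V/def2-TZVP//B3LYP-D3(BJ)/def2-SVP in the gas phase. As a check across methods, on this one geometry the barrier in electronic energy above the minimum at the reactant end of the path in the gas phase comes to 35.4 kcal/mol at B3LYP-D3(BJ)/def2-SVP, 36.2 kcal/mol at M06-2X/def2-TZVP and 34.1 kcal/mol at ωB97M-V/def2-TZVP.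

On the length of the new bond: the blind forecast of 2.12 Å for C4-C3 at the transition state came out 0.03 Å too short, which counts as a hit. On the position of the saddle point along the path: the blind forecast that the transition state would be late does not hold: this is a central transition state. On the height: the blind forecast of 41.0 kcal/mol for the barrier in electronic energy above the minimum at the reactant end of the path at ωB97M-V/def2-TZVP//B3LYP-D3(BJ)/def2-SVP in the gas phase came out 6.9 kcal/mol too high.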